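A forecaster looking at this step had the drawn structures and the bonds that change, and it knew the level and the medium of the calculation. It had no energy, no distance and no bond order from the path. The reaction as drawn is `CC[C:3]#[N+:8][O-:9].C/[CH:6]=[CH:1]/C(F)(F)F>>CC[C:3]1=[N:8][O:9][C@H:1](C(F)(F)F)[C@H:6]1C`.

As drawn, from left to right, this step is a 1,3-dipolar cycloaddition of a nitrile oxide to an alkene.

Partner A is `CC[C:3]#[N+:8][O-:9]`, which bears C3, N8 and O9, and partner B is `C/[CH:6]=[CH:1]/C(F)(F)F`, which bears C1 and C6. In partner A, C3 carries an ethyl group, N8 bears a formal positive charge and O9 a formal negative one. In partner B, C1 carries the trifluoromethyl group and C6 the methyl group. Two bonds form, C3-C6 and O9-C1, so a five-membered ring closes through C3, N8, O9, C1 and C6. C6-C1 drops to a single bond. C3-N8, drawn triple in partner A, is drawn double in the product.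

The forecaster reasoned that the trifluoromethyl group would pull electron density out of the double bond and lower its empty orbital. It reasoned that the main interaction would run from the filled orbital of the dipole to that empty orbital. The forecaster thought the larger lobe of that orbital would lie on C6. It mistook C3 for the more nucleophilic end of the dipole, which in a nitrile oxide is the oxygen. The forecaster concluded that C3-C6 would be the shorter of the two forming bonds at the transition state, and it expected O9-C1 to remain the longer. The forecaster thought that the methyl group on C6 would raise the barrier slightly, and it reasoned that the electron-poor alkene would keep the reaction reasonably facile. The forecaster pictured a transition state with the dipole still nearly linear and the alkene only mildly pyramidalized, and it concluded that the transition state would sit early on the path. It guessed one value for the barrier above the encounter complex and one value for each forming distance.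

Now the calculation. The path runs in one stage. The optimised saddle point has C3-C6 at 2.17 Å at the transition state. The forecast of 2.15 Å for C3-C6 turned out 0.02 Å too short, which counts as a hit. The second forming bond appears with O9-C1 at 2.30 Å. The forecast of 2.40 Å for O9-C1 turned out 0.10 Å too long, which counts as a hit. For scale, the path ends with C3-C6 at 1.52 Å at the product end of the path and O9-C1 at 1.43 Å.

Distances alone leave open how much bonding is present. By bond order is meant the Wiberg bond order in the IAO basis, by charge the IAO charge, at B3LYP-D3(BJ)/def2-SVP. In those terms the saddle point has a C3-C6 bond order of 0.31 at the transition state and an O9-C1 bond order of 0.23. There the existing bonds of the two partners carry a C3-N8 bond order of 2.10, a C6-C1 bond order of 1.59 and an N8-O9 bond order of 1.41. C3-C6 has covered 32% of the way to its product bond order, and O9-C1 has covered 24% of the way to its product bond order. On average the two forming bonds stand at 28% of their change in bond order, and the structure has a synchronicity of 0.85 at the transition state. On the position of the saddle point along the path, the blind forecast that the transition state would be early holds: this is an early transition state.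

The energies come next. The setting, unless another is named: electronic energy, M06-2X/def2-TZVP//B3LYP-D3(BJ)/def2-SVP, the gas phase, with a barrier measured from the complex of the two partners. The step as a whole comes with a reaction energy of -38.6 kcal/mol at M06-2X/def2-TZVP//B3LYP-D3(BJ)/def2-SVP in the gas phase, in electronic energy, between the minima at the two ends of the path. The cost of reaching the saddle point can be divided between the two partners and the contact between them. The electronic distortion energy of partner B at B3LYP-D3(BJ)/def2-SVP in the gas phase, 7.1 kcal/mol, is smaller than that of partner A, 19.0 kcal/mol. Against these stands an electronic interaction energy of -16.0 kcal/mol between the two distorted partners at the transition state at B3LYP-D3(BJ)/def2-SVP in the gas phase. The 19.0 kcal/mol of electronic energy to distort partner A, the 7.1 kcal/mol of electronic energy to distort partner B and the electronic interaction energy of -16.0 kcal/mol between them add up to the barrier of 10.1 kcal/mol in electronic energy above the separated molecules at B3LYP-D3(BJ)/def2-SVP in the gas phase.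

One height remains, and for it the calculation arrives at a 23.3 kcal/mol barrier at M06-2X/def2-TZVP//B3LYP-D3(BJ)/def2-SVP in the gas phase, in electronic energy, above the complex of the two partners. The blind forecast of 14.0 kcal/mol for the barrier in electronic energy above the complex of the two partners at M06-2X/def2-TZVP//B3LYP-D3(BJ)/def2-SVP in the gas phase turned out 9.3 kcal/mol too low.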